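What barrier does this step have in two kinds of calculation, and what do I allow for on a next step of its class?

Start with what the drawing shows: `CC(=O)c1ccc([C:5]#[N+:4][CH-:1]/[CH:3]=[CH:8]/C)cc1>>CC(=O)c1ccc([C:5]2=[N:4][CH:1]=[CH:3][C@H:8]2C)cc1`. As drawn, from left to right, this step is a 1,5-electrocyclisation of a C-vinyl nitrile ylide.

Take the atoms of the left side in turn. C5 carries a benzene ring, and para to C5 that ring bears an acetyl group. C5 is triply bonded to N4, which bears the formal positive charge. N4 is bonded to C1, which bears the formal negative charge and one hydrogen. C1 is bonded to C3, which bears one hydrogen and is double-bonded to C8. C8 carries a methyl group and one hydrogen.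

Now read across the arrow. C5 and C8 stand at the two ends of the open chain of five atoms, and the one new bond of the drawing joins them: C5-C8 forms. C3-C8 drops to a single bond. C1-C3 rises to a double bond. C5-N4 goes from a triple to a double bond.

The product, `CC(=O)c1ccc([C:5]2=[N:4][CH:1]=[CH:3][C@H:8]2C)cc1`, has a new five-membered ring of C5, N4, C1, C3 and C8, and it carries no formal charges. C8 is now a stereocentre, bonded to C3, C5, the methyl group and one hydrogen.

The geometries come from B3LYP-D3(BJ)/def2-SVP; the barriers, electronic energies in the gas phase, count from the reactant at its lowest located minimum. This step's barrier reads 12.5 kcal/mol at M06-2X/def2-TZVP and 9.1 kcal/mol at ωB97M-V/def2-TZVP, a move by -3.4 kcal/mol. In its class the 145 steps computed alike have a median move of -3.0 kcal/mol; between -3.4 kcal/mol and -2.6 kcal/mol fall eight of ten moves: this step lies at the lower edge of that span. Take what M06-2X/def2-TZVP gives for the barrier of a next step computed alike, add the class's median, and the result estimates the ωB97M-V/def2-TZVP barrier within an allowance of 0.4 kcal/mol: in eight of ten cases or more a counted step stayed within the allowance. With no median added, this step's two barriers, 12.5 kcal/mol and 9.1 kcal/mol, are 3.4 kcal/mol apart; the sum comes to 9.5 kcal/mol with the median, 0.4 kcal/mol away: within the allowance. The 145 steps counted include this step.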